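Student: How high is the barrier when a hemiaminal hands two hydrogens to an alkene, and what does the saddle point look like?

The forecaster thought at once of a double hydrogen transfer within one cyclic event. Let me set out the structures, then retell that reasoning, and then go through the calculation item by item.

The reaction is `C[C:1](C)=[CH2:3].CC(C)[CH:8](N)[OH:5]>>C[CH:1](C)[CH3:3].CC(C)[C:8](N)=[O:5]`. To fix the names, partner A is `CC(C)[CH:8](N)[OH:5]`, which bears H8, O5, H5 and C8, and partner B is `[CH2:3]=[C:1](C)C`, which bears C1 and C3. On the drawn structures, C8 carries an amino group, an isopropyl group, the hydrogen H8 and the hydroxyl oxygen O5, which in turn carries H5. C1 carries two methyl groups and is doubly bonded to the methylene carbon C3. C8-H8 breaks and O5-H5 breaks. C1-H8 forms and C3-H5 forms. C8-O5 rises to a double bond, and C1-C3 drops to a single bond. The products are `C[CH:1](C)[CH3:3]` and `CC(C)[C:8](N)=[O:5]`. The reacting atoms form a ring of six atoms at the saddle point: C8, H8, C1, C3, H5 and O5.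

Now the forecast, made from the structures alone. The forecaster reasoned that two neutral closed-shell molecules exchanging two hydrogens should face an intrinsically demanding climb, since two sigma bonds would have to give way while the pi bond is used up in a cyclic arrangement. It reasoned that the amino group on C8 would make the product an especially stable amide, and that this driving force should bring the barrier down somewhat. The forecaster pictured H8 leaving with hydridic character toward the carbon with the two methyl groups, and it pictured H5 leaving with protic character toward the methylene end. It expected the new bond from C1 to H8 to be still long at the saddle point. It expected the bond from O5 to H5 to be only partly stretched there, because the proton transfer was thought to trail the hydride transfer a little. For the place of the saddle point, the forecaster concluded that it would lie about midway between the two sides.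

On to the calculation, beginning with geometry. Start with the bond that joins H8 to the alkene: the optimised saddle point has C1-H8 measuring 1.51 Å at the transition state, and the forecast of 1.45 Å for C1-H8 came out 0.06 Å too short, which counts as a hit. For scale, the finished bond appears as C1-H8 measuring 1.11 Å at the product end of the path. The bond that H8 is leaving shows C8-H8 measuring 1.26 Å at the transition state; the same bond starts as C8-H8 measuring 1.11 Å at the reactant end of the path.

The other hydrogen, H5, sits between O5 and C3. The optimised structure has O5-H5 measuring 1.24 Å at the transition state. The forecast of 1.22 Å for O5-H5 came out 0.02 Å too short, which counts as a hit. This bond sets out as O5-H5 measuring 0.97 Å at the reactant end of the path. On the carbon side of H5, the saddle point shows C3-H5 measuring 1.34 Å at the transition state.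

Lengths alone do not tell how far each bond has changed, and bond orders help here. A word on definitions: charges are IAO charges and bond orders are Wiberg bond orders in the IAO basis, at B3LYP-D3(BJ)/def2-SVP. For the hydrogen H8, C1-H8 has covered 35% of the way to its product bond order at the transition state, and C8-H8 has covered 36% of the way to its product bond order. For the hydrogen H5, C3-H5 has covered 47% of the way to its product bond order, and O5-H5 has covered 49% of the way to its product bond order. These bond orders put H5 ahead of H8, so the forecast that the proton transfer would trail the hydride transfer does not hold. The two bonds of the frame also respond: the analysis yields a bond order of 1.23 for C8-O5 and a bond order of 1.33 for C1-C3. As an overall figure, the four forming and breaking bonds have made 42% of their change in bond order on average. Regarding the place of the saddle point along the path, the blind forecast that the transition state would be central holds: this is a central transition state. In addition, the path has a single stage.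

How much charge passes between the molecules? By the same analysis, partner A has given up 0.03 e of charge at the transition state.

Now the energies, and a convention for them: the level is ωB97M-V/def2-TZVP//B3LYP-D3(BJ)/def2-SVP in the gas phase and the energies are given in electronic energy, unless something else is named; a barrier is counted from the separated molecules. The reaction itself comes with a reaction energy in electronic energy between the separate, relaxed molecules of the two sides at ωB97M-V/def2-TZVP//B3LYP-D3(BJ)/def2-SVP in the gas phase that comes to -29.7 kcal/mol. The climb can be taken apart at the level of the geometry: the 47.2 kcal/mol of electronic energy to distort partner A, the 16.8 kcal/mol of electronic energy to distort partner B and the electronic interaction energy of -39.1 kcal/mol between them add up to the barrier of 24.9 kcal/mol in electronic energy above the separated molecules at B3LYP-D3(BJ)/def2-SVP in the gas phase. As for the shares of the two molecules, the electronic distortion energy of partner A at B3LYP-D3(BJ)/def2-SVP in the gas phase, 47.2 kcal/mol, is larger than that of partner B, 16.8 kcal/mol. A second functional on the same geometries yields a barrier in electronic energy above the separated molecules at M06-2X/def2-TZVP//B3LYP-D3(BJ)/def2-SVP in the gas phase that comes to 36.0 kcal/mol. That leaves your question of the height, which the calculation answers with a barrier in electronic energy above the separated molecules at ωB97M-V/def2-TZVP//B3LYP-D3(BJ)/def2-SVP in the gas phase that comes to 35.1 kcal/mol. Against this number, the blind forecast of 38.0 kcal/mol for the barrier in electronic energy above the separated molecules at ωB97M-V/def2-TZVP//B3LYP-D3(BJ)/def2-SVP in the gas phase came out 2.9 kcal/mol too high.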